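This discussion opens on the bonds that form and break in the step `[Rh+2:4]<-1<-2<-3<-4(<-[cH]5[cH]1[cH]4[cH]2[cH-]53)(<-[n:6]1c(C)cc(nc1-c1cccc[cH:5]1)Nc1cccc(OC)c1)[O:2]C(=[O:1])C>>[Rh+2:4]<-1<-2<-3<-4<-5(<-[O:2]=C([OH:1])C)([c:5]6ccccc6-c6nc(Nc7cccc(c7)OC)cc([n:6]56)C)<-[cH]5[cH]4[cH]1[cH]3[cH-]25`. In the drawing Rh4-C5 and H5-O1 form while C5-H5 breaks. As drawn, the step is a metalation of an aromatic carbon by rhodium, with the proton passed to a bound carboxylate. In the starting complex Rh4 holds cyclopentadienyl and acetate. Beside them sits N6 of a pyrimidine, whose ring carbon next to N6 carries the phenyl ring bearing C5 and H5; the same pyrimidine also carries a methyl group and an amino link to a methoxyphenyl ring. OrbMol v2 (a neural network potential) yielded the structures and energies. At the finish, C5 and N6 complete a five-membered ring through Rh4, and the acetate has become acetic acid held through O2. This is one step of the cycle, from a complex taken as formed. The start is the form with one arm of the carboxylate free, and the cost of getting there from the chelate is left out.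

The forecaster, given the drawing, the type of step and a note on the start, and no number, judged the cationic half-sandwich centre with its plain, fairly electron-poor ring to be strongly electrophilic. With N6 as anchor and C5 already leaning toward the metal, it pictured an organised, agostic-like start, with the acetate held through O2 and O1 poised to receive H5. Much of the cost of opening the acetate and bringing the arene near seemed already paid, so it looked for a short, concerted proton shift through a six-membered arrangement and a low barrier. It placed the saddle point somewhat late in metal-carbon contact, with the bond from C5 to Rh4 almost formed and the proton roughly shared between C5 and O1. For the overall energy, it weighed the strong metal-aryl bond and the five-membered metallacycle against the loss of a good anionic oxygen donor to a weaker neutral acid. The cationic metal's hold on the carbonyl and the contact of the acid hydrogen with the aryl region led it to a step slightly downhill and near thermoneutral.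

At the start C5 touches Rh4, though no bond is drawn. Rh4-C5 comes to 2.20 Å at the top, against 2.46 Å at the outset and 2.03 Å at the finish. The guess for Rh4-C5 at the saddle point, 2.17 Å, lay 0.03 Å too short. H5 travels inside a six-membered ring made of Rh4, C5, H5, O1, the acetate carbon and O2. At the outset C5-H5 is 1.08 Å, at the top 1.27 Å. The guess for C5-H5 at the saddle, 1.35 Å, came out 0.08 Å too long. H5-O1 is 1.41 Å at the top and 0.98 Å at the finish. The donors on the metal are followed through the same points. Rh4-O2 goes from 2.03 Å at the outset to 2.07 Å at the top and to 2.15 Å at the finish. Rh4-N6 is 2.10 Å at the outset, 2.09 Å at the top and 2.08 Å at the finish. The geometry of the transfer is completed by its angles. At the top the angle C5-H5-O1 comes to 165°. At the top the angle O2-Rh4-C5 comes to 102°. The angle N6-Rh4-C5 is 78° at the top and 79° at the finish.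

The energies rest on a further stage of refinement. OrbMol v2 aims to copy ωB97M-V/def2-TZVPD, and a small network trained at this level on similar steps corrected the electronic energies. The system carries a single positive charge in all, and the counterion was left out. Energies are gas-phase electronic energy, counted from the starting minimum. The forward path requires a climb of 7.5 kcal/mol to the saddle point. The barrier rests on a single initial conformer. The guess for the barrier, 8.0 kcal/mol, came out 0.5 kcal/mol too high. The end lies 12.1 kcal/mol below the start. The guess for the end minus the start, -3.0 kcal/mol, proved 9.1 kcal/mol too high. The same profile assigns 19.6 kcal/mol for the reverse step. Zero-point energy is missing from the electronic energies, and a hydrogen moves in this step.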